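`C[C:7]1(C)[C:6](=O)[O:9][C@@H:5]1c1ccc(Br)cc1`

Take the groups around the ring of the reactant. C7 carries two methyl groups, C6 carries a carbonyl oxygen, and C5 carries one hydrogen and a para-bromophenyl ring. Here is the whole reaction as drawn: `C[C:7]1(C)[C:6](=O)[O:9][C@@H:5]1c1ccc(Br)cc1>>C[C:7](C)=[C:6]=O.Brc1ccc([CH:5]=[O:9])cc1`. The step drawn here, read from left to right, is a [2+2] cycloreversion of a beta-lactone to a ketene and a carbonyl compound.

What is the starting molecule? It is a four-membered ring of three carbons and one oxygen, and you walk round it as C7, C6, O9, C5 and back to C7. C6 is the carbonyl carbon of the lactone: it is bonded to C7, to the ring oxygen O9 and to its own carbonyl oxygen, which stands outside the ring and has no label. C7 is a quaternary carbon, bonded to C6, C5 and its two methyl groups. C5 is a stereocentre as drawn, and it links O9 to C7 and to the aryl ring.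

Which bonds change? Two ring bonds break, C7-C5 and O9-C6, and they are opposite edges of the ring. The remaining two ring bonds stay: C7-C6 rises to a double bond, and C5-O9 rises to a double bond.

What do you get? In the ketene, C6 now has two double bonds, one to C7 and one to its carbonyl oxygen, and C7 keeps its two methyl groups. In the aldehyde, C5 is a carbonyl carbon with its hydrogen and its aryl ring, and the stereocentre is gone. Does the bromine take part? No: the carbon-bromine bond stands the same on both sides.

The geometries come from B3LYP-D3(BJ)/def2-SVP; the barriers, electronic energies in the gas phase, count from the reactant at its lowest located minimum. 57.5 kcal/mol at M06-2X/def2-TZVP, 60.1 kcal/mol at ωB97M-V/def2-TZVP: this step's barrier moves by +2.6 kcal/mol between the two. Eight of ten of the 164 steps of its class computed alike show a move between +0.1 kcal/mol and +1.6 kcal/mol, with a median of +0.7 kcal/mol: this step lies over the upper end of that span. A next step of this class computed alike: its barrier at M06-2X/def2-TZVP plus the class's median, give or take 0.9 kcal/mol, is what to expect at ωB97M-V/def2-TZVP: it held in eight of ten or more of these steps. For this step the sum did not come within the allowance: 58.2 kcal/mol, 1.9 kcal/mol from its barrier at ωB97M-V/def2-TZVP; taken as it is, the barrier at M06-2X/def2-TZVP misses that at ωB97M-V/def2-TZVP by 2.6 kcal/mol; this step is one of the 164 steps counted.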